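In `[H]/N=[C:4](\[NH-:2])[N@@+:3](C)(N)[CH:8]=C>>[H]/N=[C:4](\[NH:2][CH:8]=C)[N:3](C)N`, which bonds have to be made and broken, and how does the barrier of this step stand among steps of its kind?

Start with the two bonds at stake: N2-C8 forms and N3-C8 breaks. Steps of two public data sets, computed anew, with the same pattern of forming, breaking and order-changing bonds between the same elements make up its class. Now take the reactant piece by piece. C4 bears three nitrogens: a double bond runs to an unlabelled nitrogen with its hydrogen, a single bond to N2 and a single bond to N3. N2 carries one hydrogen and a formal negative charge, and C4 is its one other neighbour. N3 carries a formal positive charge and four substituents: C4, a methyl group, an amino group and C8. The drawing gives N3 a defined configuration. C8 is the inner carbon of a vinyl group: it bears one hydrogen and a double bond to a terminal methylene carbon. The two formal charges cancel, and the molecule is neutral overall. N2 and N3 both stand on C4, and the vinyl group has to pass from N3 to N2 across that carbon. At the saddle point N2, C4, N3 and C8 form a ring of four atoms. The drawing shows N2-C4 and N3-C4 as single bonds on both sides of the arrow, and the double bond from C4 to the unlabelled nitrogen stands on both sides as well. In the product, N2 is a neutral nitrogen bearing the vinyl group through the new N2-C8 bond, and N3 is a neutral nitrogen with three substituents, its defined configuration gone.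

On geometries from B3LYP-D3(BJ)/def2-SVP throughout: electronic energies in the gas phase, with barriers from the minimum at the reactant end of the path. The barrier of this step: 30.7 kcal/mol at B3LYP/def2-SVP; 31.4 kcal/mol at B3LYP-D3(BJ)/def2-SVP; the move, +0.7 kcal/mol. In its class, 59 steps computed alike, the same change comes to +0.3 kcal/mol in the median and to between -0.6 kcal/mol and +0.7 kcal/mol in eight of ten: this step lies at the upper edge of that span. The class's median move, +0.3 kcal/mol, is small: what counts on a next step of this class computed alike is the allowance: the barrier at B3LYP/def2-SVP with the median added came within 0.9 kcal/mol of the barrier at B3LYP-D3(BJ)/def2-SVP in eight of ten or more of these steps. On this step itself 30.7 kcal/mol with the median added gives 31.0 kcal/mol, 0.4 kcal/mol from the 31.4 kcal/mol at B3LYP-D3(BJ)/def2-SVP: within that allowance; with nothing added the two barriers lie 0.7 kcal/mol apart; this step is one of the 59 steps counted.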